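What is bonded to what in this molecule, which bonds change as it closes up, and what do two calculations say about its barrier?

Start with the drawing and with the groups on its reacting atoms: `c1ccc([C:1]#[N+:5][N-:2][C:3](c2ccncc2)=[O:9])cc1>>c1ccc(-[c:1]2[o:9][c:3](-c3ccncc3)[n:2][n:5]2)cc1`. As drawn, from left to right, this step is a ring closure of an N-acyl nitrile imine to a 1,3,4-oxadiazole.

In the reactant, a phenyl ring sits on C1. C1 has one other neighbour, N5, and the two are joined by a triple bond. N5 carries the formal positive charge and is also bonded to N2, which carries the formal negative charge and bears no hydrogen. N2 is joined by a single bond to C3, the carbon of a carbonyl group. C3 bears a pyridine ring, attached through the ring carbon opposite the ring nitrogen, and its double bond goes to O9, which has no other neighbour. The reacting atoms therefore make an open chain of five, in the order C1, N5, N2, C3, O9, and each of the two carbons in that chain carries a ring as its substituent.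

Reactant and product are drawn with the same atoms, so nothing leaves and nothing joins. One new bond appears: C1-O9 forms, linking the two ends of the chain. C3-O9 drops to a single bond, and N2-C3 rises to a double bond. C1-N5, triple in the reactant, is a double bond in the usual way of writing the product. The two nitrogens stay bonded to each other, and the formal charges are gone.

The product holds a new five-membered ring of two carbons, two nitrogens and one oxygen, with the phenyl ring on one of its carbons and the pyridine ring on the other.

The geometries come from B3LYP-D3(BJ)/def2-SVP; the barriers, electronic energies in the gas phase, count from the reactant at its lowest located minimum. This step's barrier is 6.7 kcal/mol at B3LYP-D3(BJ)/def2-SVP and 6.6 kcal/mol at B3LYP-D3(BJ)/def2-TZVP: it moves by -0.1 kcal/mol. In its class, 97 steps computed alike, the same change comes to -0.2 kcal/mol in the median and to between -0.9 kcal/mol and -0.1 kcal/mol in eight of ten: this step lies at the upper edge of that span. Between B3LYP-D3(BJ)/def2-SVP and B3LYP-D3(BJ)/def2-TZVP the class's median move is small, -0.2 kcal/mol: on a next step of this class computed alike it is the allowance that counts: 0.7 kcal/mol around the barrier at B3LYP-D3(BJ)/def2-SVP with the median added, as in eight of ten or more of these steps. This step's own sum, 6.5 kcal/mol, misses its barrier at B3LYP-D3(BJ)/def2-TZVP by 0.1 kcal/mol: within the allowance; taken as it is, the barrier at B3LYP-D3(BJ)/def2-SVP misses that at B3LYP-D3(BJ)/def2-TZVP by 0.1 kcal/mol; this step is one of the 97 steps counted.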